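What has to be known first is what sits where. In `C[N-:9][N+:3]#[C:2]c1ccc([N+](=O)[O-])cc1.CC[C:7]#[CH:5]>>CC[c:7]1[n:9](C)[n:3][c:2](-c2ccc([N+](=O)[O-])cc2)[cH:5]1`, C2 carries a nitro-substituted benzene ring, N9 carries a methyl group, and N3 stands between them with no group of its own. On the other partner, C5 is the terminal alkyne carbon and bears hydrogen, while C7 bears the group that varies. All four members share `C[N-:9][N+:3]#[C:2]c1ccc([N+](=O)[O-])cc1`, and in all four C2-C5 and N9-C7 form, closing a ring of five atoms in the product.

What differs? Only the group on C7, the atom that receives N9: ethyl in `[CH:5]#[C:7]CC`, methyl in `[CH:5]#[C:7]C`, hydroxymethyl in `[CH:5]#[C:7]CO` and methylthio in `[CH:5]#[C:7]SC`. Three of these groups join C7 through carbon, and the hydroxymethyl group holds an oxygen on that carbon. The methylthio group joins C7 through sulfur.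

Can the barriers be ranked from these drawings alone? The forecaster reasoned that the barrier would answer mostly to how the group on C7 changes the triple bond. It reasoned that sulfur lone pairs would feed into the triple bond and that soft sulfur would ease the positive charge building on C7. The long carbon-sulfur bond should keep that methyl away from the incoming N9. The forecaster expected that the methylthio member would have the lowest barrier. The forecaster thought that the hydroxyl could turn back toward N3 and steady the forming ring, which would put the hydroxymethyl member second. The forecaster judged that methyl and ethyl would do little electronically, and that ethyl would pay for one extra carbon tucked beside the methyl on N9. It expected that methyl would come third and ethyl last.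

A barrier needs stated terms: the setting, unless another is named: electronic energy, ωB97M-V/def2-TZVP//B3LYP-D3(BJ)/def2-SVP, the gas phase, with a barrier measured from the separated molecules. The blind forecast that the barriers would rise in the order the methylthio member, the hydroxymethyl member, the methyl member and the ethyl member does not hold: in rising order of the barrier in electronic energy above the separated molecules at ωB97M-V/def2-TZVP//B3LYP-D3(BJ)/def2-SVP in the gas phase: the hydroxymethyl member, 2.4 kcal/mol; the methylthio member, 3.8 kcal/mol; the ethyl member, 6.4 kcal/mol, and the methyl member, 6.9 kcal/mol, about the same. Across the series the calculation leaves a range of 4.5 kcal/mol between the lowest and the highest value of the barrier in electronic energy above the separated molecules at ωB97M-V/def2-TZVP//B3LYP-D3(BJ)/def2-SVP in the gas phase in the series.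

Which other quantity changes from member to member alongside the barrier? The reaction energy is the first candidate: in rising order of the reaction energy in electronic energy between the separate, relaxed molecules of the two sides at ωB97M-V/def2-TZVP//B3LYP-D3(BJ)/def2-SVP in the gas phase: the hydroxymethyl member, -119.9 kcal/mol; the ethyl member, -117.7 kcal/mol, and the methylthio member, -117.7 kcal/mol, and the methyl member, -117.2 kcal/mol, about the same. Next comes the saddle point itself: how long is C2-C5 there? In rising order of the length of C2-C5 at the transition state: the hydroxymethyl member, 2.24 Å; the methylthio member, 2.29 Å, and the methyl member, 2.30 Å, and the ethyl member, 2.32 Å, about the same.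

How far have the new bonds come, and where does the charge sit? Bond orders are Wiberg bond orders in the IAO basis and charges are IAO charges, at B3LYP-D3(BJ)/def2-SVP. The transition state is early in all four members. C2-C5 has covered 19% of the way to its product bond order at the transition state of the hydroxymethyl member, and N9-C7 has covered 12% of the way to its product bond order. C2-C5 has covered 18% of the way to its product bond order at the transition state of the methylthio member, and N9-C7 has covered 11% of the way to its product bond order.

The atom that bears the varied group deserves its own question: what charge does it carry? In rising order of the charge on C7 at the transition state: the methylthio member, -0.20 e; the hydroxymethyl member, -0.02 e, and the ethyl member, 0.00 e, and the methyl member, 0.00 e, about the same. And does C2, which bears the nitro-substituted ring, respond to the change? In rising order of the charge on C2 at the transition state: the ethyl member, 0.04 e, and the methyl member, 0.04 e, and the methylthio member, 0.04 e, about the same; the hydroxymethyl member, 0.07 e.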